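How high is the barrier for putting one methyl radical on this ring? Nothing can be said about that until the structures are on the table. The reaction as drawn, with labels on the reacting atoms: `n1c(N[c:5]2c(cc[cH:1][cH:9]2)NC2=NNC(=O)C2)ccc(Nc2c(cccc2)F)n1.[CH3:4]>>C1C(=O)NN=C1NC1[C:5]([C@@H:9]([CH:1]=CC=1)[CH3:4])Nc1nnc(cc1)Nc1c(cccc1)F`. What happens here is an addition of a small carbon radical to a ring carbon of a six-membered aromatic ring.

The bookkeeping has to be settled first. One bond forms, C9-C4, between a ring carbon and C4, the methyl carbon. No bond breaks as drawn. C9 carries a hydrogen in the substrate and keeps it, so in the product it has four neighbours: that hydrogen, C4, C1 and C5. What stands beside the reacting carbon? C1 carries a hydrogen. C5 carries the nitrogen that links this ring to the six-membered ring with two adjacent nitrogens. In the product, C9-C5 and C1-C9 are both drawn as single bonds, and C5 is drawn with three neighbours and an unpaired electron.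

Three things have to be known about the geometry. How long are the two ring bonds in the substrate? How close does C4 stand to C9 at the saddle? And how much have the ring bonds stretched there?

The ring offers C9-C5 measuring 1.39 Å at the reactant end of the path and C1-C9 measuring 1.38 Å at the path's reactant end. The calculation finds a C9-C4 length of 2.17 Å at the saddle, alongside C9-C5 measuring 1.42 Å at the saddle point and C1-C9 measuring 1.41 Å at the transition state. Against those stand C9-C4 measuring 1.54 Å at the end of the path, C9-C5 measuring 1.50 Å at the path's end and C1-C9 measuring 1.49 Å at the path's product end.

Lengths carry no price. What has to be known now is the energy. For that, the scale is gas-phase free energy (1 atm, 298 K, low modes after Grimme), from the separated molecules, if nothing else is said. A neural network potential named OrbMol v2 yielded the energies and structures. How high, then, is the climb? For this addition the calculation arrives at a barrier that comes to 19.5 kcal/mol. And where does the step end? The balance of the step is a -3.2 kcal/mol reaction energy between the separated, relaxed molecules of the two sides. The barrier comes from one initial conformer. The potential was trained to match ωB97M-V in def2-TZVPD. To agree with DFT on like steps, the energy of the separated reactants was raised by four tenths of a kcal/mol.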